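Look at the board with me. Here is the oxazol-2-yl member as drawn: `C[N:1]=[N+:5]=[N-:8].c1coc([C:9]#[CH:7])n1>>C[n:1]1[n:5][n:8][c:9](-c2ncco2)[cH:7]1`. The azide `C[N:1]=[N+:5]=[N-:8]` is a chain of three nitrogens, N1, N5 and N8, with a methyl group on N1. The alkyne `[CH:7]#[C:9]c1ncco1` has a hydrogen on its end carbon C7 and an oxazol-2-yl ring on C9. That ring has five atoms, and it joins C9 through the carbon between its ring nitrogen and its ring oxygen. Which bonds must form? N1-C7 and N8-C9, and a ring of five atoms closes.

Now make the one change: the alkyne of the other member is `[CH:7]#[C:9]c1ccc(Br)cc1`, with a 4-bromophenyl group on C9. Its ring has six atoms, and the bromine sits opposite the carbon joined to C9. The azide stays as it was. You have changed the group on C9, and C9 is an atom that gains a bond.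

What does that change do to the barrier? Start with what the forecaster expected from the structures alone. The forecaster reasoned that the electronic character of the ring should matter most here. The reaction was thought to be governed mainly by the occupied orbital of the azide and the empty orbital of the alkyne. The forecaster judged the 4-bromophenyl group to be a mild acceptor close to plain phenyl. It reasoned that the oxazol-2-yl group should pull density away from C9 and C7. That pull should lower the empty orbital of the alkyne further. The forecaster concluded that the oxazol-2-yl member would have the lower barrier, and it guessed a definite gap between the two.

What follows is electronic energy at ωB97M-V/def2-TZVP on geometries from B3LYP-D3(BJ)/def2-SVP in the gas phase, with each barrier counted from the separated molecules, wherever nothing else is named. The blind forecast that the oxazol-2-yl member would have the lower barrier holds: the barrier in electronic energy above the separated molecules at ωB97M-V/def2-TZVP//B3LYP-D3(BJ)/def2-SVP in the gas phase for the 4-bromophenyl member, 20.2 kcal/mol, is higher than that for the oxazol-2-yl member, 18.5 kcal/mol. On the size of the gap, the blind forecast of 1.5 kcal/mol for the gap by which the oxazol-2-yl member would lie below the other, both barriers taken in electronic energy above the separated molecules at ωB97M-V/def2-TZVP//B3LYP-D3(BJ)/def2-SVP in the gas phase, came out 0.2 kcal/mol too small, which counts as a hit. Going from one member to the other, the barrier in electronic energy above the separated molecules at ωB97M-V/def2-TZVP//B3LYP-D3(BJ)/def2-SVP in the gas phase of the 4-bromophenyl member lies 1.7 kcal/mol above that of the oxazol-2-yl member.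

Now look inside each transition state and judge for yourself what the change has done there. Which bond do you ask about to begin with? The one that ends on the changed carbon, N8-C9, and beside it N1-C7 at the other end of the alkyne. N8-C9 at the transition state of the oxazol-2-yl member, 2.30 Å, is longer than N1-C7, 2.12 Å. Now the 4-bromophenyl member: N8-C9 at the transition state of the 4-bromophenyl member, 2.28 Å, is longer than N1-C7, 2.14 Å.

For the next question, note that by bond order is meant the Wiberg bond order in the IAO basis, at B3LYP-D3(BJ)/def2-SVP. How far has each bond come? At the transition state of the oxazol-2-yl member, N1-C7 and N8-C9 are about equally far along, and N1-C7 and N8-C9 are about equally far along at the transition state of the 4-bromophenyl member. Put the two members side by side and the two members are about the same in the N1-C7 distance, the N8-C9 distance, the mean share of their change in bond order that the two forming bonds have made and the synchronicity, all at the transition state. On the path as a whole, the transition state is early in both members.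

Where does each reaction end? You have the new ring closed on both sides, and the reaction energy in electronic energy between the separate, relaxed molecules of the two sides at ωB97M-V/def2-TZVP//B3LYP-D3(BJ)/def2-SVP in the gas phase for the oxazol-2-yl member, -79.3 kcal/mol, is lower than that for the 4-bromophenyl member, -76.3 kcal/mol. Finally, come back to the two barriers: the barrier in electronic energy above the separated molecules at B3LYP-D3(BJ)/def2-SVP in the gas phase for the oxazol-2-yl member, 13.6 kcal/mol, is lower than that for the 4-bromophenyl member, 14.7 kcal/mol.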